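Start with the ring of six reacting atoms, which you can trace in this step: `C/[CH:2]=[CH:6]/[CH2:7][B-:3](F)(F)[N+:1](C1OCCO1)=[CH2:8]>>C[C@@H:2]([CH2:8][N:1](C1OCCO1)[B:3](F)F)[CH:6]=[CH2:7]`. Walk round it from N1 to B3, on to C7, C6 and C2, then across the gap to C8, which is bonded to N1 on the left-hand side.

The step drawn here, read from left to right, is a transfer of the allyl group from boron to the imine carbon within the adduct of an allylborane with an imine, over a ring of six, giving an aminoborane.

What has to change? C2-C8 forms and C7-B3 breaks. C6-C7 rises to a double bond, while C2-C6 and N1-C8 each drop to a single bond. Look at the formal charges as drawn too: N1 bears a plus and B3 a minus on the left, and both are neutral on the right. At the saddle point, the calculation has these six atoms in a chair, lying roughly as in the chair form of cyclohexane.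

So how high is the pass over that chair? And is one number enough to be called "the barrier"? Let us fix our terms. Energies are given in electronic energy at ωB97M-V/def2-TZVP//B3LYP-D3(BJ)/def2-SVP in the gas phase and a barrier is counted from the reactant at its lowest located minimum, unless something else is named. On those terms the calculation arrives at a barrier that comes to 6.6 kcal/mol in electronic energy above the reactant at its lowest located minimum at ωB97M-V/def2-TZVP//B3LYP-D3(BJ)/def2-SVP in the gas phase.

What happens as you leave the bare electronic energy behind? The next rung of the ladder is a barrier that comes to 7.0 kcal/mol in electronic energy with zero-point energy above the reactant at its lowest located minimum at ωB97M-V/def2-TZVP//B3LYP-D3(BJ)/def2-SVP in the gas phase. Enthalpy is the rung after that, with a barrier that comes to 6.2 kcal/mol in enthalpy above the reactant at its lowest located minimum at ωB97M-V/def2-TZVP//B3LYP-D3(BJ)/def2-SVP in the gas phase. Now for free energy: here you get a barrier that comes to 8.2 kcal/mol in free energy (harmonic, 1 atm) above the reactant at its lowest located minimum at ωB97M-V/def2-TZVP//B3LYP-D3(BJ)/def2-SVP in the gas phase. And the low modes? Their treatment brings a barrier that comes to 7.9 kcal/mol in free energy (low modes after Grimme, 1 atm) above the reactant at its lowest located minimum at ωB97M-V/def2-TZVP//B3LYP-D3(BJ)/def2-SVP in the gas phase.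

For a dissolved species, the standard state is the reference concentration to which its free energy is referred. Quote the free energy for that state and you find a barrier that comes to 8.2 kcal/mol in free energy (harmonic, 1 M) above the reactant at its lowest located minimum at ωB97M-V/def2-TZVP//B3LYP-D3(BJ)/def2-SVP in the gas phase. With the other treatment of the low modes, you find a barrier that comes to 7.9 kcal/mol in free energy (low modes after Grimme, 1 M) above the reactant at its lowest located minimum at ωB97M-V/def2-TZVP//B3LYP-D3(BJ)/def2-SVP in the gas phase.

From where do you count? The reactant here is one species, the adduct, and so far its lowest minimum has served as your zero. The end of the path is a starting point of its own, and from there the calculation places a barrier that comes to 6.6 kcal/mol in electronic energy above the minimum at the reactant end of the path at ωB97M-V/def2-TZVP//B3LYP-D3(BJ)/def2-SVP in the gas phase.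

Where does the step lead? It leads to `[CH2:7]=[CH:6][C@@H:2](C)[CH2:8][N:1]([B:3](F)F)C1OCCO1`, where C8 is bonded to C2, and B3 stays on N1 with its two fluorines. The step has a reaction energy that comes to -25.2 kcal/mol in electronic energy between the minima at the two ends of the path at B3LYP-D3(BJ)/def2-SVP in the gas phase. It also has a reaction energy that comes to -27.3 kcal/mol in electronic energy between the minima at the two ends of the path at ωB97M-V/def2-TZVP//B3LYP-D3(BJ)/def2-SVP in the gas phase.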